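Start with what hangs on the reacting atoms in `C[N-:5][N+:3]#[C:1]C(F)(F)F.[CH2:9]=[CH2:4]>>C[N:5]1[N:3]=[C:1](C(F)(F)F)[CH2:9][CH2:4]1`. N5 carries a methyl group and a formal minus charge. N3, next to it, carries a formal plus charge and has no substituent of its own; its other neighbour is C1, joined to it by a triple bond. C1 carries the trifluoromethyl group. So one partner holds a three-atom unit, N5, N3 and C1, with a methyl group on one end and a trifluoromethyl group on the other.

The second partner is ethene: C9 and C4, two methylene ends joined by a double bond, with no substituent on either. The two ends carry the same atoms, so nothing in the drawing picks one over the other, and the labels only keep track of which end goes where.

Now the connections. In the product C1 is bonded to C9 and N5 is bonded to C4, so each end of the three-atom unit picks up one carbon of ethene. Two bonds form, and no bond breaks. Read the product ring round: N5, N3, C1, C9, C4, and back to N5. That makes five ring atoms. N3 and C1 share a double bond in the product, and C9 and C4 are joined by a single one. C1 still carries the trifluoromethyl group, N5 still carries its methyl group, and both formal charges are gone as drawn. At the saddle point the reacting atoms form a ring of five atoms. How high is that saddle point?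

Energies are electronic, at B3LYP-D3(BJ)/def2-SVP; the barrier is counted from the complex of the two partners; each number in a solvent rests on single points at the gas-phase geometries and is set against the gas phase; 0.5 kcal/mol or less counts as about the same. The calculation gives this step a barrier of 5.8 kcal/mol in the gas phase. Both carbons of ethene end up in the product ring. In the conductor-like model acetonitrile raises the barrier by 1.2 kcal/mol and toluene raises it by 0.6 kcal/mol. In SMD acetonitrile raises the barrier by 1.2 kcal/mol and toluene raises it by 0.5 kcal/mol: the second counts as about the same as in the gas phase. For each solvent the two continuum models, the conductor-like one and SMD, give barriers within 0.5 kcal/mol of each other. Charges are IAO charges. The labelled atoms are N5, N3 and C1 of the three-atom unit and C9 and C4 of ethene; at them C1-C9 and N5-C4 form, C1-N3 drops from a triple to a double bond, and C9-C4 drops to a single bond. The labelled atoms bear 0.15 e less charge, whatever its sign, at the transition state than at the reactant end of the path. Take 100 steps computed alike whose labelled atoms bear over 0.10 e less charge, signs aside, at the transition state: acetonitrile in the conductor-like model lowers the barrier in 31 of them, leaves it about the same in 36 and raises it in 33; this step is among the 33 with the higher barrier; in SMD acetonitrile raises this step's barrier.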